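Notes to self on the cycloaddition of `[O-:7][N+:2]#[C:9]Br` to `O=C1[CH:6]=[C:4](Cl)CCC1`. Bonds that have to be made: C9-C4 forms and O7-C6 forms. Those are the only two new bonds, and as drawn nothing breaks outright. C9-N2 is a triple bond in the starting oxide and drops to a double bond in the product. C4-C6 is the ring double bond of the chloro enone and drops to a single bond. With labels the whole thing is `Br[C:9]#[N+:2][O-:7].O=C1CCC[C:4](Cl)=[CH:6]1>>O=C1CCC[C@@:4]2(Cl)[C:9](Br)=[N:2][O:7][C@@H:6]12`.

Reading the structures: C9 carries the bromine, N2 has the formal plus charge, O7 the formal minus. C4 carries the chlorine, and C6 is the carbon with one hydrogen, next to the carbonyl carbon. So the carbon end of the oxide goes onto the chlorine-bearing carbon, and the oxygen end goes onto the carbon beside the ketone. The product `O=C1CCC[C@@:4]2(Cl)[C:9](Br)=[N:2][O:7][C@@H:6]12` has a new ring made of C9, N2, O7, C6 and C4, fused to the six-membered carbocycle along the bond between C4 and C6. At the saddle point the reacting atoms form a ring of five atoms.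

All stationary points, the saddle point and the minima on both sides, were optimised at B3LYP-D3(BJ)/def2-SVP in the gas phase. Every other level below is a single point on those same structures.

Questions for later use. How high is the barrier at the geometry's own level? What does each other level give for it? By how much does each one differ from the geometry's own level, and in which direction?

Convention before any energy: unless something else is named, an energy here is an electronic energy at B3LYP-D3(BJ)/def2-SVP in the gas phase, and a barrier is counted from the separated molecules.

For the barriers, on the geometries optimised at B3LYP-D3(BJ)/def2-SVP, the saddle point's and those of the minima on both sides, the barrier in electronic energy above the separated molecules in the gas phase comes to 11.4 kcal/mol at B3LYP-D3(BJ)/def2-SVP, 18.6 kcal/mol at B3LYP/6-31G(d), 9.0 kcal/mol at B3LYP-D3(BJ)/6-31G(d), 14.2 kcal/mol at B3LYP-D3(BJ)/def2-TZVP, 20.7 kcal/mol at M06-2X/def2-TZVP and 14.8 kcal/mol at PBE0-D3(BJ)/def2-TZVP.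

Reaction energies get their own paragraph. At the geometry's own level I have a reaction energy of -39.9 kcal/mol in electronic energy between the separate, relaxed molecules of the two sides at B3LYP-D3(BJ)/def2-SVP in the gas phase. Next in the same order of levels is a reaction energy of -35.5 kcal/mol in electronic energy between the separate, relaxed molecules of the two sides at B3LYP/6-31G(d)//B3LYP-D3(BJ)/def2-SVP in the gas phase. With the dispersion term in the name there is a reaction energy of -44.8 kcal/mol in electronic energy between the separate, relaxed molecules of the two sides at B3LYP-D3(BJ)/6-31G(d)//B3LYP-D3(BJ)/def2-SVP in the gas phase. The triple-zeta single points start with a reaction energy of -35.9 kcal/mol in electronic energy between the separate, relaxed molecules of the two sides at B3LYP-D3(BJ)/def2-TZVP//B3LYP-D3(BJ)/def2-SVP in the gas phase. Then comes a reaction energy of -42.9 kcal/mol in electronic energy between the separate, relaxed molecules of the two sides at M06-2X/def2-TZVP//B3LYP-D3(BJ)/def2-SVP in the gas phase. The remaining one is a reaction energy of -42.8 kcal/mol in electronic energy between the separate, relaxed molecules of the two sides at PBE0-D3(BJ)/def2-TZVP//B3LYP-D3(BJ)/def2-SVP in the gas phase.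

Now the shifts of the barrier, same order. Set against B3LYP-D3(BJ)/def2-SVP, B3LYP/6-31G(d)//B3LYP-D3(BJ)/def2-SVP raises the barrier, counted from the separated molecules, by 7.3 kcal/mol, both in electronic energy in the gas phase. Set against B3LYP-D3(BJ)/def2-SVP, B3LYP-D3(BJ)/6-31G(d)//B3LYP-D3(BJ)/def2-SVP lowers the barrier, counted from the separated molecules, by 2.3 kcal/mol, both in electronic energy in the gas phase. Set against B3LYP-D3(BJ)/def2-SVP, B3LYP-D3(BJ)/def2-TZVP//B3LYP-D3(BJ)/def2-SVP raises the barrier, counted from the separated molecules, by 2.8 kcal/mol, both in electronic energy in the gas phase. Set against B3LYP-D3(BJ)/def2-SVP, M06-2X/def2-TZVP//B3LYP-D3(BJ)/def2-SVP raises the barrier, counted from the separated molecules, by 9.3 kcal/mol, both in electronic energy in the gas phase. Set against B3LYP-D3(BJ)/def2-SVP, PBE0-D3(BJ)/def2-TZVP//B3LYP-D3(BJ)/def2-SVP raises the barrier, counted from the separated molecules, by 3.4 kcal/mol, both in electronic energy in the gas phase. Outside that comparison, ωB97M-V/def2-TZVP, which benchmarks usually find more accurate, gives this step a barrier of 16.6 kcal/mol and a reaction energy of -48.0 kcal/mol on the same geometries.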